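Student: In this ring closure, where on the path does the transition state lie, and how high is the climb?

Let us begin with what the drawing shows. The reactant is `C/[C:7](=[N:4]\N)[C:3](N)=[C:6]=N`. Four labelled atoms form a chain: N4 is double-bonded to C7, C7 is single-bonded to C3, and C3 is double-bonded to C6. N4 carries an amino group and C7 carries a methyl group. C3 carries another amino group, and C6 is also double-bonded to a terminal nitrogen that bears one hydrogen. The product is `[H]/N=[C:6]1/[N:4](N)[C:7](C)=[C:3]1N`. In it N4-C6 forms as a new bond, so the chain has become a ring of four atoms. C3-C6 drops to a single bond. C7-C3 rises to a double bond. C7-N4 drops to a single bond. The terminal nitrogen stays double-bonded to C6 and now stands outside the ring.

What would somebody expect who sees only these structures? The forecaster pictured the lone pair on N4 attacking the middle carbon of the cumulated unit, with the terminal nitrogen expected to take up the electron density. It reasoned that such an addition should be easy in itself, but that closing a small ring and bending the cumulated unit at C6 would make the climb costly. The forecaster judged that this cost would come in only as the ring is almost shut, and it thought the product would lie above the reactant or level with it. The forecaster concluded that the transition state should be late. It expected bond formation and bending to run as a single continuous motion, so the path should have one stage.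

Now we walk along the path. Two conventions are needed: the level is B3LYP-D3(BJ)/def2-SVP in the gas phase and the energies are given in electronic energy, unless something else is named; a barrier is counted from the minimum at the reactant end of the path. Further, by bond order is meant the Wiberg bond order in the IAO basis, by charge the IAO charge.

Look at the gap between N4 and C6 at the start of the stretch: at 2% of the stretch of the path in which the bonds change the electronic energy at B3LYP-D3(BJ)/def2-SVP in the gas phase is 10.6 kcal/mol above the minimum at the reactant end of the path, with N4-C6 at 2.38 Å (bond order 0.11). The top of the profile comes next, and the calculation gives a barrier of 21.3 kcal/mol in electronic energy above the minimum at the reactant end of the path at B3LYP-D3(BJ)/def2-SVP in the gas phase. On the same geometries the second method gives a barrier of 22.0 kcal/mol in electronic energy above the minimum at the reactant end of the path at ωB97M-V/def2-TZVP//B3LYP-D3(BJ)/def2-SVP in the gas phase. On the height: the blind forecast of 28.0 kcal/mol for the barrier in electronic energy above the minimum at the reactant end of the path at B3LYP-D3(BJ)/def2-SVP in the gas phase lies 6.7 kcal/mol over the calculated value.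

Where does that summit stand? According to the calculation, the transition state lies at 45% of the stretch of the path in which the bonds change. On its position: the blind forecast that the transition state would be late does not hold: judged by how far the bond changes have come, the transition state is central.

Beyond the summit, keep watching the same pair of atoms. The calculation finds that at 76% of the stretch of the path in which the bonds change the electronic energy at B3LYP-D3(BJ)/def2-SVP in the gas phase is 13.7 kcal/mol above the minimum at the reactant end of the path, with N4-C6 at 1.64 Å (bond order 0.79).

What remains is the shape of the profile as a whole: the blind forecast that the path would run in one stage holds: the path has a single stage.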